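Before any energy is trusted, what do the drawn structures say? In `C[N-:7][N+:1]#[C:3]C(F)(F)F` the carbon C3 bears a trifluoromethyl group and is joined to N1, which carries the formal positive charge. N1 is bonded to N7, which carries the formal negative charge and a methyl group. In `CC/[CH:5]=[CH:8]/C` the alkene carbon C5 holds an ethyl group and C8 holds a methyl group, the two groups lying trans across the double bond.

What has to change to reach `CC[C@@H:5]1[C:3](C(F)(F)F)=[N:1][N:7](C)[C@H:8]1C`? The bond C3-C5 forms and the bond N7-C8 forms. C3-N1 drops to a double bond. C5-C8 drops to a single bond. At the saddle point the reacting atoms form a ring of five atoms.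

Where do the geometries come from? The saddle point and the minima on both sides were optimised at B3LYP-D3(BJ)/def2-SVP in the gas phase, and every other level is a single point on those structures. A convention is needed before any energy appears: barriers are counted from the separated molecules; unless something else is named they are given in electronic energy, in the gas phase, at B3LYP-D3(BJ)/def2-SVP.

How far does the barrier of this one step depend on the level named beside it? Take the same functional with another basis set as the opening case: in electronic energy in the gas phase, the change from B3LYP-D3(BJ)/def2-SVP to B3LYP-D3(BJ)/6-31G(d)//B3LYP-D3(BJ)/def2-SVP moves the barrier, counted from the separated molecules, by 0.7 kcal/mol, which counts as about the same. What of the next functional with that basis set? There, in electronic energy in the gas phase, the change from B3LYP-D3(BJ)/def2-SVP to M06-2X/6-31G(d)//B3LYP-D3(BJ)/def2-SVP raises the barrier, counted from the separated molecules, by 3.1 kcal/mol. With its other basis set, in electronic energy in the gas phase, the change from B3LYP-D3(BJ)/def2-SVP to M06-2X/6-311+G(d,p)//B3LYP-D3(BJ)/def2-SVP raises the barrier, counted from the separated molecules, by 4.2 kcal/mol. Two levels remain to be asked about. For one of them, in electronic energy in the gas phase, the change from B3LYP-D3(BJ)/def2-SVP to ωB97X-D/def2-SVP//B3LYP-D3(BJ)/def2-SVP raises the barrier, counted from the separated molecules, by 3.0 kcal/mol. For the other, in electronic energy in the gas phase, the change from B3LYP-D3(BJ)/def2-SVP to ωB97X-D/6-311+G(d,p)//B3LYP-D3(BJ)/def2-SVP raises the barrier, counted from the separated molecules, by 4.3 kcal/mol.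

How high, then, is the barrier itself in each case? The geometry's own level yields a 1.6 kcal/mol barrier in electronic energy above the separated molecules at B3LYP-D3(BJ)/def2-SVP in the gas phase. The single points then supply a 1.0 kcal/mol barrier in electronic energy above the separated molecules at B3LYP-D3(BJ)/6-31G(d)//B3LYP-D3(BJ)/def2-SVP in the gas phase. Next stands a 4.7 kcal/mol barrier in electronic energy above the separated molecules at M06-2X/6-31G(d)//B3LYP-D3(BJ)/def2-SVP in the gas phase. Beside it comes a 5.8 kcal/mol barrier in electronic energy above the separated molecules at M06-2X/6-311+G(d,p)//B3LYP-D3(BJ)/def2-SVP in the gas phase. The fifth entry is a 4.6 kcal/mol barrier in electronic energy above the separated molecules at ωB97X-D/def2-SVP//B3LYP-D3(BJ)/def2-SVP in the gas phase. The series closes with a 5.9 kcal/mol barrier in electronic energy above the separated molecules at ωB97X-D/6-311+G(d,p)//B3LYP-D3(BJ)/def2-SVP in the gas phase.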